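The drawing `COC(=O)C[C:1]1=[CH:5][CH:6]=[CH:9][C@:3]1(C)[CH:2]=O>>COC(=O)C[C:1]1=[C:3](C)[C@@H:9]([CH:2]=O)[CH:6]=[CH:5]1` places a methyl group and a formyl group on C3, and the carbon of that formyl group is C2. The step drawn here, read from left to right, is a [1,5]-sigmatropic shift of an acyl group around a cyclopentadiene ring. The reactant `COC(=O)C[C:1]1=[CH:5][CH:6]=[CH:9][C@:3]1(C)[CH:2]=O` is built on a five-membered carbon ring, which runs from C1 through C5, C6 and C9 to C3 and closes back on C1. C3 is the saturated member of this ring: its four bonds go to C1, C9, C2 and the methyl carbon, and it bears no hydrogen. C1, the ring neighbour of C3 on one side, carries a methylene group that links it to a methyl ester. C9, the neighbour on the other side, bears a single hydrogen, as do C5 and C6. C2 carries one hydrogen and a doubly bonded oxygen atom. The ring double bonds of the reactant are C1-C5 and C9-C6, and a single bond, C6-C5, joins them. In the step, the C2-C3 bond breaks and the C2-C9 bond forms, so C2 with its hydrogen and oxygen passes from C3 to C9. Around the ring, C3-C1 rises to a double bond and C6-C5 rises to a double bond, while C9-C6 drops to a single bond and C5-C1 drops to a single bond. The product `COC(=O)C[C:1]1=[C:3](C)[C@@H:9]([CH:2]=O)[CH:6]=[CH:5]1` has a new saturated ring carbon, C9, which bears the formyl group and a hydrogen, and C3 is now a double-bonded ring carbon that bears the methyl group, across the new double bond from C1 and its ester side chain. Gas phase, electronic energies, barriers from the reactant at its lowest located minimum; the geometries come from B3LYP-D3(BJ)/def2-SVP. Between M06-2X/def2-TZVP and ωB97M-V/def2-TZVP this step's barrier moves by +1.4 kcal/mol: from 13.7 kcal/mol to 15.1 kcal/mol. Of its class 136 steps are computed alike: for them that move has a median of +1.6 kcal/mol, and eight of ten lie between +1.2 kcal/mol and +1.9 kcal/mol: this step lies inside that span. For a next step of this class computed alike: add the class's median to the barrier at M06-2X/def2-TZVP and allow for 0.4 kcal/mol: in eight of ten or more of these steps the sum lay that near the barrier at ωB97M-V/def2-TZVP. For this step the sum is 15.3 kcal/mol and the barrier at ωB97M-V/def2-TZVP 15.1 kcal/mol: 0.2 kcal/mol apart, within the allowance; with nothing added the two barriers lie 1.4 kcal/mol apart; this step is itself among the 136 steps counted.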